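The two partners are `N[C:9](=[O:4])O` and `[CH2:8]=[CH:2][CH3:1]`. In the first, the carbonyl carbon C9 carries an amino group and a hydroxyl group beside its doubly bonded oxygen O4. In the second, a methyl carbon C1 bearing the hydrogen H1 is joined to C2, and C2 is doubly bonded to the terminal methylene carbon C8; no further group sits on the alkene. The product `[CH2:1]=[CH:2][CH2:8][C:9](N)(O)[OH:4]` has C9 as a saturated carbon with an amino group, two hydroxyl groups and an allyl chain. Written with labels, the step is `N[C:9](O)=[O:4].[CH3:1][CH:2]=[CH2:8]>>N[C:9](O)([OH:4])[CH2:8][CH:2]=[CH2:1]`. Two bonds form, C9-C8 and O4-H1, and one breaks, C1-H1. As drawn, C2-C8 drops to a single bond, C1-C2 rises to a double bond, and C9-O4 drops to a single bond. The reacting atoms make up a ring of six at the transition state.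

From the structures alone, a forecaster expected a hard reaction. The forecaster reasoned that the amino and hydroxyl groups on C9 push electron density into the carbonyl group and blunt its electrophilic character. It reasoned that the alkene has no donor group to sharpen its attacking end. The forecaster argued that the product gives up the stabilisation of a carbonyl group conjugated with nitrogen, so the step should cost energy. A mismatched and energy-consuming step should, in the forecaster's view, have a high barrier. The forecaster thought that the carbonyl carbon would have to be largely pyramidal before the new bonds take hold, so the transition state should come late. Within the hydrogen transfer, it expected the stretching of C1-H1 to set in before O4-H1 becomes a real bond. The forecaster pictured the carbon-carbon bond and the hydrogen shift as a single continuous progression, and it expected no plateau in between.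

Two conventions are needed for what follows. For the energies, unless something else is named, an energy here is an electronic energy at B3LYP-D3(BJ)/def2-SVP in the gas phase, and a barrier is counted from the complex of the two partners. For the bonds, by bond order is meant the Wiberg bond order in the IAO basis, by charge the IAO charge.

On the reactant side of the path the thing to look at is where H1 stands between C1 and O4, and how wide the gap between C9 and C8 is: at 24% of the stretch of the path in which the bonds change the electronic energy at B3LYP-D3(BJ)/def2-SVP in the gas phase is 35.1 kcal/mol above the complex of the two partners, with C9-C8 at 2.25 Å (bond order 0.14), O4-H1 at 1.66 Å (0.09), C1-H1 at 1.12 Å (0.81).

The next question is the height of the top. The calculation finds a barrier of 50.9 kcal/mol in electronic energy above the complex of the two partners at B3LYP-D3(BJ)/def2-SVP in the gas phase. A single-point energy on the same geometry yields a barrier of 54.2 kcal/mol in electronic energy above the complex of the two partners at ωB97M-V/def2-TZVP//B3LYP-D3(BJ)/def2-SVP in the gas phase. With respect to this height, the blind forecast of 49.0 kcal/mol for the barrier in electronic energy above the complex of the two partners at B3LYP-D3(BJ)/def2-SVP in the gas phase lies 1.9 kcal/mol under the calculated value and counts as a hit.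

Where on the path does the top lie? As computed, the transition state comes at 48% of the stretch of the path in which the bonds change. The blind forecast that the transition state would be late does not hold: judged by how far the bond changes have come, the transition state is central.

On the product side the same three distances are worth inspecting again: at 73% of the stretch of the path in which the bonds change the electronic energy at B3LYP-D3(BJ)/def2-SVP in the gas phase is 36.0 kcal/mol above the complex of the two partners, with C9-C8 at 1.89 Å (bond order 0.73), O4-H1 at 0.99 Å (0.74), C1-H1 at 1.75 Å (0.10).

What remains is the way the bond changes are distributed over the path. Concerning the number of stages, the blind forecast that the path would run in one stage holds: along the path the bonds change in one stage. For the two bonds to H1, C1-H1 is half changed at 46% of the stretch of the path in which the bonds change, and O4-H1 is half changed at 48% of that stretch. Turning to the sequence within the hydrogen transfer: the blind forecast that C1-H1 would change before O4-H1 along the path stays open: the calculation does not settle it.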